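At the reactant end of the path there are two separate molecules. One is `C=[N+]1CCC(=O)[N-]1`, a five-membered ring holding a carbonyl group and two neighbouring nitrogens. The other is `C#CCN(C)C(C)=O`, an alkyne with an amide side chain on one end. Written with atom labels, the step is `O=C1CC[N+:3](=[CH2:9])[N-:1]1.CC(=O)N(C)C[C:2]#[CH:4]>>CC(=O)N(C)C[C:2]1=[CH:4][N:1]2C(=O)CC[N:3]2[CH2:9]1`. The step drawn here, read from left to right, is a 1,3-dipolar cycloaddition of an azomethine imine to an alkyne.

Read the ring molecule closely. N3 is a ring atom with a formal plus charge, and it carries C9, a methylene end, through a double bond. N1, its ring neighbour, has the formal minus charge and is bonded to the carbonyl carbon. So the reacting ends of this molecule are C9 and N1, with N3 between them. In the alkyne, C2 bears the side chain and C4 is the end carbon with its one hydrogen.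

On the right of the arrow, C9-C2 and N1-C4 are new bonds. Two bonds form, then, and a second five-membered ring closes through C2, C4, N1, N3 and C9, sharing both nitrogens with the old ring. C9-N3, double as drawn on the left, is single on the right. C2-C4, triple on the left, is double on the right. The amide side chain and the ring carbonyl group stand the same on both sides. That much a chemist reads from the drawing alone. What it leaves open is the energy along the way.

Unless something else is named, an energy here is an electronic energy at B3LYP-D3(BJ)/def2-SVP in the gas phase and a barrier is counted from the complex of the two partners. Bond orders are Wiberg bond orders in the IAO basis and charges are IAO charges.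

Where on the path does the transition state lie? The transition state lies at 38% of the stretch of the path in which the bonds change. For the pairs C9 with C2 and N1 with C4, once 38% of the stretch of the path in which the bonds change lies behind, the electronic energy at B3LYP-D3(BJ)/def2-SVP in the gas phase has come to 16.1 kcal/mol above the complex of the two partners; C9-C2 measures 2.20 Å (bond order 0.33), N1-C4 measures 2.23 Å (0.28).

How high is the climb to that transition state? The calculation arrives at a 16.1 kcal/mol barrier above the complex of the two partners, in electronic energy at B3LYP-D3(BJ)/def2-SVP in the gas phase. Beside it stands an 18.4 kcal/mol barrier above the complex of the two partners, in electronic energy at ωB97M-V/def2-TZVP//B3LYP-D3(BJ)/def2-SVP in the gas phase.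

How far have the two forming bonds come there? The two forming bonds have made 29% of their change in bond order at the transition state, on average: by that measure (under 40% early, over 60% late) it is early; where it lies on the way, in per cent of the stretch, is another measure. The path has a single stage.

Staying with C9 and C2, and with N1 and C4, once 98% of the stretch of the path in which the bonds change lies behind, the electronic energy at B3LYP-D3(BJ)/def2-SVP in the gas phase has come to 34.1 kcal/mol below the complex of the two partners; C9-C2 measures 1.54 Å (bond order 0.97), N1-C4 measures 1.51 Å (0.99).

Note that the point at 98% of that stretch is not the path's end: its energy stands 16.0 kcal/mol above the minimum at the product end of the path. The step has a reaction energy that comes to -50.1 kcal/mol between the minima at the two ends of the path, in electronic energy at B3LYP-D3(BJ)/def2-SVP in the gas phase.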